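In `C[S@@+:6]([CH2-:9])[CH2:5][CH:3](C1CC1)C1CC1>>C[S:6][CH3:9].C1CC1[C:3](C1CC1)=[CH2:5]`, the sulfur S6 of the reactant carries a formal positive charge and three carbon substituents: a methyl group, the methylene carbon C9 with a formal negative charge, and the methylene carbon C5. C5 is bonded to C3, which bears the hydrogen H3 and two cyclopropyl groups. As drawn, from left to right, this step is an alpha',beta elimination of a free sulfonium ylide over five centres, the ylide carbon taking the beta hydrogen, giving an alkene and a sulfide. In that naming, C9 is the alpha' carbon, C5 the alpha carbon and C3 the beta carbon, the one that holds H3. H3 passes from C3 to C9: C3-H3 breaks and H3-C9 forms. C9 has two hydrogens in the reactant, and H3 is its third. C5-S6 breaks, and C3-C5 rises to a double bond. The sulfide `C[S:6][CH3:9]` is dimethyl sulfide, with C9 as one of the two methyl groups on S6. S6 is drawn as a stereocentre in the reactant and is none in this sulfide. The alkene `[CH2:5]=[C:3](C1CC1)C1CC1` has C5 as its terminal methylene carbon and C3 as the alkene carbon that bears both cyclopropyl groups. Neither product carries a formal charge. Every barrier here is an electronic energy at B3LYP-D3(BJ)/def2-SVP; a solvent model enters by single points alone, on the geometries optimised in the gas phase; the zero of every barrier is the reactant at its lowest located minimum. For this step the calculation gives a barrier of 10.7 kcal/mol in the gas phase and of 12.4 kcal/mol in a conductor-like polarizable continuum model of acetonitrile; that makes a shift of +1.7 kcal/mol. Taking the 62 counted steps of the class together, the shift of the barrier has +1.2 kcal/mol as its median and +0.3 kcal/mol to +2.2 kcal/mol as the span of eight in ten; this step is one of the counted; it lies within that span. If a further step of this class is in question, the estimate of the barrier in the conductor-like model of acetonitrile is the value in the gas phase plus 1.2 kcal/mol; the margin that goes with the estimate is 1.0 kcal/mol (so far does the span reach from its median); the margin is as wide as the shift scatters in the class and says nothing of a model's accuracy; with 1.0 kcal/mol of margin on 1.2 kcal/mol, eight cases of ten share the sign of the shift, while its size runs from +0.3 kcal/mol to +2.2 kcal/mol: which way is settled, how far is not. Taking this step as the case, 10.7 kcal/mol plus 1.2 kcal/mol is 11.9 kcal/mol; the calculation in the conductor-like model of acetonitrile gives 12.4 kcal/mol, a distance of 0.5 kcal/mol, inside the margin; without the 1.2 kcal/mol of the rule the gap is 1.7 kcal/mol. On the same geometries the more reliable ωB97M-V/def2-TZVP gives this step a gas-phase barrier of 20.0 kcal/mol.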